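The reactant `C[CH2:9][C:11]([NH2:10])([OH:3])C[C:7](=[O:2])O` carries four different groups on one carbon, C11: an amino group, a hydroxyl group, the ethyl group attached through C9, and a methylene bridge to the carboxyl carbon C7. C7 bears its own hydroxyl group and the carbonyl oxygen O2. Two hydrogen-bearing heteroatoms sit on C11, and this is where the fork lies.

Both channels share the skeletal change. The bond from C9 to C11 breaks, a new bond from C9 to C7 forms, O2 receives a hydrogen, and C7 is a carbon with two hydroxyl groups in the product. In channel 2, written `C[CH2:9][C:11](O)(C[C:7](O)=[O:2])[NH2:10]>>[H]/[N:10]=[C:11](\O)C[C:7](O)([OH:2])[CH2:9]C`, the hydrogen is H10 of the amino group: N10-H10 breaks, O2-H10 forms, C11-N10 rises to a double bond, and C7-O2 drops to a single bond. The product `[H]/[N:10]=[C:11](\O)C[C:7](O)([OH:2])[CH2:9]C` keeps the hydroxyl group on C11. In channel 1, written `C[CH2:9][C:11](N)(C[C:7](O)=[O:2])[OH:3]>>C[CH2:9][C:7](O)(C[C:11](N)=[O:3])[OH:2]`, the hydrogen is H3 of the hydroxyl group: O3-H3 breaks, O2-H3 forms, C11-O3 rises to a double bond, and C7-O2 drops to a single bond. The product `C[CH2:9][C:7](O)([OH:2])C[C:11](N)=[O:3]` keeps the amino group on C11 beside the new carbonyl group. In each channel the reacting atoms form a ring of six atoms at the transition state.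

From the structures alone, the forecaster reasoned that the hydroxyl hydrogen would be handed over with less effort than the amino hydrogen. It reasoned that the bond from nitrogen to hydrogen would be the less polarised one and would resist breaking. The forecaster argued that the developing amide carbonyl group of channel 1 would be supported by donation from the amino group that remains. The developing carbon-nitrogen double bond of channel 2 was expected to be less stabilised, with the remaining hydroxyl group expected to donate less. The forecaster thought that the imidic acid product would lie above the amide and that this would pull the saddle point of channel 2 up with it. The forecaster expected that channel 1 would have the clearly lower barrier.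

For all that comes next, energies are given in electronic energy at B3LYP-D3/TZVP in the gas phase, unless something else is named, and a barrier is counted from the reactant as the data set optimised it on its own. The energies are the RGD1 data set's own, at B3LYP-D3/TZVP; the set assigned each saddle point to its reaction with a trained classifier and reports no path followed from any of them at a DFT level; bond orders and charges are ours, at B3LYP-D3(BJ)/def2-SVP on the data set's geometries. On which barrier is which: the blind forecast that channel 1 would have the lower barrier holds: the barrier in electronic energy at B3LYP-D3/TZVP in the gas phase (above the reactant as the data set optimised it on its own) on channel 1, 64.4 kcal/mol, is lower than that on channel 2, 74.8 kcal/mol. Between the two, the barrier in electronic energy at B3LYP-D3/TZVP in the gas phase (above the reactant as the data set optimised it on its own) of channel 2 lies 10.4 kcal/mol above that of channel 1. The blind forecast of 9.0 kcal/mol for the gap by which channel 1 would lie below the other, both barriers taken in electronic energy at B3LYP-D3/TZVP in the gas phase (above the reactant as the data set optimised it on its own), came out 1.4 kcal/mol too small, which counts as a hit. In the calculation, channel 1 has the lower barrier of the two channels told here. For the two product sides, the reaction energy in electronic energy at B3LYP-D3/TZVP in the gas phase (between the molecules of the two sides, each as the data set optimised it on its own) on channel 1, -3.7 kcal/mol, is lower than that on channel 2, 13.0 kcal/mol.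

What sets the two saddle points apart is read from bond orders and charges; bond orders are Wiberg bond orders in the IAO basis and charges are IAO charges, at B3LYP-D3(BJ)/def2-SVP on the data set's geometries. In position, the transition state is early in both channels, and the two channels are about the same in the mean share of their change in bond order that the four forming and breaking bonds have made, the charge on C11 and the charge on C7, all at the transition state. Within channel 2, at the transition state of channel 2, C11-C9 is further along than C9-C7, and at the transition state of channel 2, N10-H10 is less advanced than C9-C7. For the hydrogen there, N10-H10 and O2-H10 are about equally far along at the transition state of channel 2. Within channel 1, C9-C11 is further along than C7-C9 at the transition state of channel 1, and C7-C9 is further along than O2-H3 at the transition state of channel 1. For its hydrogen, O3-H3 and O2-H3 are about equally far along at the transition state of channel 1. As to how evenly the bonds have changed, the synchronicity at the transition state of channel 2, 0.59, is smaller than that at the transition state of channel 1, 0.71. On the migrating carbon, the charge on C9 at the transition state of channel 1, -0.46 e, is more negative than that at the transition state of channel 2, -0.43 e. The hydrogen in transfer appears as H10 with a charge of 0.30 e at the transition state of channel 2 and as H3 with a charge of 0.35 e at the transition state of channel 1. On the accepting oxygen, the charge on O2 at the transition state of channel 2, -0.59 e, is more negative than that at the transition state of channel 1, -0.55 e. Which charge on O2 goes with the lower barrier? In this pair the lower barrier in electronic energy at B3LYP-D3/TZVP in the gas phase goes with the less negative charge on O2 at the transition state.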